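The bonds to be made and broken can be read off the atom labels of the reaction `C[N+:2](=[CH2:9])[N-:3]C(=O)C(F)(F)F.CS(=O)(=O)[C:5](C)=[CH2:8]>>CS(=O)(=O)[C@@:5]1(C)[CH2:9][N:2](C)[N:3](C(=O)C(F)(F)F)[CH2:8]1`. As drawn, from left to right, this step is a 1,3-dipolar cycloaddition of an azomethine imine to an alkene. In the azomethine imine, N2 stands at the centre of a three-atom unit: it carries a methyl group and a positive formal charge, and it is doubly bonded to the methylene carbon C9. Its other neighbour, N3, carries the negative formal charge and a trifluoroacetyl group, attached through the carbonyl carbon. The alkene partner has its double bond between C5 and C8. C5 bears a methyl group and a methylsulfonyl group, attached through sulfur, while C8 is a terminal methylene carbon. The product side is one neutral molecule with a five-membered ring of three carbons and two adjacent nitrogens. The new bond C9-C5 links the methylene end of the azomethine imine to the substituted alkene carbon. The new bond N3-C8 links the acylated nitrogen to the methylene end of the alkene. C9-N2 drops to a single bond, and C5-C8 drops to a single bond. No pair of atoms bonded on the reactant side comes apart in the product. Neither formal charge appears in the product. C5 now has four different substituents, namely methyl, methylsulfonyl, C9 and C8, and it is drawn as a stereocentre with one configuration. All energies are electronic energies in the gas phase; both levels are run on one set of geometries, from B3LYP-D3(BJ)/def2-SVP; a reaction energy is the difference between the separate, relaxed molecules of the two sides. At B3LYP-D3(BJ)/def2-SVP this step's reaction energy is -48.6 kcal/mol; at ωB97M-V/def2-TZVP it is -47.0 kcal/mol: the reaction energy shifts by +1.6 kcal/mol. For this class (238 counted steps), the shift has a median of -1.9 kcal/mol, eight of ten from -2.9 kcal/mol to -0.7 kcal/mol; this step, one of those counted, lies over that span. For a further step in this class, take 1.9 kcal/mol off the value at B3LYP-D3(BJ)/def2-SVP, and the result estimates that step's reaction energy at ωB97M-V/def2-TZVP, with a margin of 1.2 kcal/mol (how far that span reaches from its median); it is the shift's spread that the margin measures: how near either level comes to the true value is another matter. This step by the rule: -48.6 kcal/mol less 1.9 kcal/mol comes to -50.5 kcal/mol; the value computed at ωB97M-V/def2-TZVP is -47.0 kcal/mol; the two values lie 3.5 kcal/mol apart, outside the margin.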